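`C1CCC(/[CH:1]=[CH:6]\[CH2:8][O:7][C:5]#[N:9])C1>>C1CCC([C@@H:1]([N:9]=[C:5]=[O:7])[CH:6]=[CH2:8])C1`

`c1ccc(O/[CH:1]=[CH:6]\[CH2:8][O:7][C:5]#[N:9])cc1>>c1ccc(O[C@@H:1]([N:9]=[C:5]=[O:7])[CH:6]=[CH2:8])cc1`

Read from left to right, both reactions drawn here are of one class: each is a [3,3]-sigmatropic rearrangement of an allylic cyanate or thiocyanate to an isocyanate or isothiocyanate.

What stays the same in both reactions is the reacting chain of six atoms: C1 and C6 are joined by a carbon-carbon double bond, C6 is bonded to the methylene carbon C8, C8 carries the oxygen O7, and O7 is bonded to the cyano group, whose carbon C5 is triply bonded to N9. Each reactant is an allylic cyanate. In both reactions one bond forms and one breaks: N9-C1 forms, and O7-C8 breaks. At the transition state the reacting atoms form a ring of six atoms. Within that ring, C6-C1 drops to a single bond, C8-C6 rises to a double bond, C5-O7 rises to a double bond, and the triple bond N9-C5 becomes a double bond. The one group that is changed stands on C1, an atom that gains a bond: the cyclopentyl member carries there a saturated carbon ring of five atoms, joined through a ring carbon, and the phenoxy member an oxygen bearing a benzene ring. Each product is an isocyanate: C1 bears N9, the changed group, a hydrogen and a vinyl group made up of C6 and C8, and N9, C5 and O7 form a chain joined by two double bonds.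

Electronic energy and the level B3LYP-D3(BJ)/def2-SVP hold for every barrier here; both members' barriers are counted from the reactant at its lowest located minimum; two barriers that lie 1.0 kcal/mol or less apart count as too close to call; no structure is optimised anew in the solvent model: the geometries are the gas-phase ones.

The barriers in the gas phase are 15.0 kcal/mol for the cyclopentyl member and 10.0 kcal/mol for the phenoxy member, a gap of 5.0 kcal/mol with the phenoxy member as the lower.

In a conductor-like polarizable continuum model of toluene, the cyclopentyl member has a barrier of 13.9 kcal/mol and the phenoxy member one of 8.8 kcal/mol: the phenoxy member has the lower one, by 5.1 kcal/mol.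

The change from the gas phase to the conductor-like model of toluene moves the cyclopentyl member's barrier by -1.1 kcal/mol and the phenoxy member's by -1.2 kcal/mol; the gap, the phenoxy member's barrier less the cyclopentyl member's, goes from -5.0 kcal/mol to -5.1 kcal/mol: a move of 0.1 kcal/mol.

With 206 pairs of 148 reactions of this class counted, a gap moves by 0.4 kcal/mol in the median where a barrier moves by 0.6 kcal/mol (sizes alone), and by 1.1 kcal/mol or less in eight pairs of ten; where the gap is called in the gas phase, in 141 pairs, the order holds in the conductor-like model of toluene in 137, turns in none and is too close to call in 4; the count holds this pair too.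

As for a further pair of this class, the gap in the conductor-like model of toluene is usually found within 1.1 kcal/mol of the gap in the gas phase; the barriers themselves move somewhat further: 0.6 kcal/mol in the median against 0.4 kcal/mol, less than twice as far; the 1.1 kcal/mol comes from the spread of the gaps' moves and holds nothing of the error of the continuum model.

For this pair the gap's move is 0.1 kcal/mol: within the 1.1 kcal/mol of eight in ten; the phenoxy member has the lower barrier in the gas phase and in the conductor-like model of toluene alike: the order holds.

How often such an estimate holds was counted on some computed cases of the class; for further cases it may hold less often.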